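We begin at the axis itself: a carbonyl carbon bonded to a nitrogen that carries a hydrogen and a benzene ring. On the board goes `[CH2:5](N(C(=[O:1])Nc1ccc(Cl)cc1)CC1CC1)[C:6]([NH:3][c:7]1c(F)cc(cc1)-c1ccccc1S(=O)(C)=O)=[O:2]`, molecule A, where C6-N3 is that axis. C6 holds O2 and the methylene C5, which leads to a urea nitrogen bearing a cyclopropylmethyl group, and O1 is the urea oxygen. On the benzene ring, C7 has a fluorine-bearing carbon beside it, and a methylsulfonylphenyl ring sits further round. Next comes `[C:12]([c:8]1[n:9]n[nH]n1)(=[O:11])[NH:14][c:10]1cc(C#N)cc(NC(=O)C(OCC)=O)c1`, molecule B, with C12-N14 as its axis. C12 holds O11 and C8 of a tetrazole, and N9 is the ring nitrogen bonded to C8. Its benzene ring bears a nitrile and an ethyl oxalyl amide, and both ring carbons beside C10 carry hydrogen.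

Each shows a turn around the carbon-nitrogen bond of an N-aryl amide. At the axis we see the same trio on each nitrogen: a hydrogen, an aromatic carbon and a carbonyl carbon. The difference lies on the carbonyl side, where molecule A has a saturated methylene and molecule B has an aromatic ring carbon. The source of structures and energies is OrbMol v2 (a neural network potential). We track the amide hydrogen against O1 in the first drawing and against N9 in the second.

Before the turn C7 of molecule A stands on the side of O2, and after the turn H3 does. C6-N3 of molecule A is 1.37 Å before the turn, 1.45 Å at the saddle and 1.37 Å after the turn. At the transition state the distance H3···O1 of molecule A comes to 4.4 Å; it is 2.0 Å before the turn and 4.4 Å after the turn. The neighbouring bonds join in as well. The group joined through C7-N3 of molecule A turns as well, and C6-C5 of molecule A turns as well on the way. Now we turn to the energies. Counting starts at the first minimum, with gas-phase electronic energy. We write down a climb of 14.4 kcal/mol to the saddle point for molecule A. One starting conformer of each molecule was followed. The second minimum of molecule A sits 3.0 kcal/mol above the first.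

Now we move over to the tetrazole amide and run through the same steps. C10 and H14 of molecule B trade places: C10 is on the side of O11 before the turn, H14 after the turn. C12-N14 of molecule B reads 1.44 Å at the saddle, against 1.36 Å before the turn and 1.37 Å after the turn. H14···N9 of molecule B reads 3.4 Å at the transition state, against 2.2 Å before the turn and 3.9 Å after the turn. C10-N14 of molecule B turns as well on the way, and the group joined through C12-C8 of molecule B turns as well. The board now takes a 19.6 kcal/mol barrier for molecule B. Counted from the start, the final form of molecule B is 5.3 kcal/mol higher. OrbMol v2 imitates ωB97M-V with def2-TZVPD.

With both columns side by side, which amide has the higher barrier? Molecule B has the higher barrier, 5.2 kcal/mol above that of molecule A. We draw a box around that entry and mark the limits of our search beside it. Each molecule has a single computed transition state here, and others may exist. Then we look again at the sulfonyl ring of molecule A and the ester arm of molecule B. These molecules differ in more than the groups beside the axis.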